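The forecaster's first thought on seeing `[H]/[N:9]=[N+:3](/[C:1](N)=O)[CH2-:6]` and `[H]/[N:9]=[N:3]\[CH2:6][C:1](N)=O` was that the reactant should be read as a charge-separated species whose formal charges vanish in the product. As drawn, the reactant carries a formal positive charge on N3 and a formal negative charge on C6, and the carbamoyl carbon C1 is bonded to N3. In the product C1 is bonded to C6, and no atom bears a formal charge. Between the two pictures C6-C1 forms and C1-N3 breaks, and the reacting atoms N3, C1 and C6 make up a ring of three atoms at the transition state.

The forecaster reasoned that the collapse of a formal charge separation into ordinary covalent bonds would release a good deal of energy. From that it inferred that the transition state should look like the reactant, and its guess for the position was early. On the barrier, the forecaster argued that the migrating group should matter. It pictured the carbonyl oxygen taking up electron density for a moment when C6 attacks C1, and it thought that acyl-type groups would migrate more readily than alkyl groups for that reason. The forecaster judged that the amino substituent on C1 would reduce this effect by donation, but that it would not cancel it. It also expected the three-membered arrangement to be reached with little distortion, because in the forecaster's view the lone pair on C6 could swing toward C1. From these arguments the forecaster expected an easy climb. On the geometry, it expected the breaking bond to be only moderately stretched and the new bond to be still long.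

The energies are electronic energies at B3LYP-D3/TZVP in the gas phase, each side as the set optimised it: the energies and the saddle point come from the RGD1 data set, which assigned the saddle point to this reaction with a trained classifier and reports no path followed from it at a DFT level. Ours are the bond orders (Wiberg, IAO basis) and the IAO charges, at B3LYP-D3(BJ)/def2-SVP on the set's geometries.

The geometry of the saddle point comes before the energies. For the new bond, the optimised structure has C6-C1 measuring 2.03 Å at the transition state. The forecast of 2.05 Å for C6-C1 was 0.02 Å too long, which counts as a hit. The bond to the nitrogen atom appears with C1-N3 measuring 1.78 Å. On this second distance: the forecast of 1.85 Å for C1-N3 was 0.07 Å too long, which counts as a hit.

The bond orders describe the same picture in another currency. The analysis assigns a bond order of 0.36 for C6-C1 and a bond order of 0.45 for C1-N3. The two bonds that change only in computed order show a bond order of 1.25 for C6-N3 and a bond order of 1.62 for N3-N9. On how far each has come: C6-C1 stands at 39% of its change in bond order, and C1-N3 stands at 46% of its change in bond order. As a single figure, the two forming and breaking bonds have made 43% of their change in bond order on average, accompanied by a synchronicity of 0.92 at the transition state. As to where the saddle point lies between the two sides, the blind forecast that the transition state would be early does not hold: the transition state is central.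

The energies remain. For the step as a whole the data set has a reaction energy that comes to -11.6 kcal/mol. The back reaction faces a reverse barrier above the product that comes to 56.9 kcal/mol. In the forward direction the calculation gives a barrier above the reactant that comes to 45.3 kcal/mol. Regarding this height, the blind forecast of 12.0 kcal/mol for the barrier was 33.3 kcal/mol too low.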